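The forecaster had the structures of the reactant and the two products, the bonds that change, the level of theory and the medium. It had no energy, no distance and no bond order from the calculation. The reactant `O=[S:4]1(=O)[CH2:6][CH:3]=[CH:7][C@@H:9]1c1ccoc1` is a five-membered cyclic sulfone whose ring consists of S4, C6, C3, C7 and C9. Every ring atom other than S4 is carbon. S4 carries two oxygen atoms, C6 is a methylene group, C3 and C7 share the ring's double bond, and C9 bears a furan ring. The products are sulfur dioxide and the open-chain diene `[CH2:6]=[CH:3]/[CH:7]=[CH:9]\c1ccoc1`. C6-S4 and C9-S4 break in this step. C6-C3 rises to a double bond, C7-C9 rises to a double bond, and C3-C7 drops to a single bond. What remains of the ring is a chain of four carbons, C9, C7, C3 and C6, with the furan ring on C9 and a methylene end at C6.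

The forecaster reasoned from the contrast between the unsubstituted methylene at C6 and the furan ring on C9. That ring would delocalize developing radical or allylic character as C9-S4 loosened. C9-S4 should therefore be clearly longer than C6-S4 at the transition state. The forecaster assumed a typical stretch for each bond on top of the usual single-bond length in a sulfone. It then reasoned that the figure for C9-S4 should stand above the figure for C6-S4. For the barrier the forecaster started from the parent extrusion, which has no furan ring. It reasoned that stabilization by the furan ring should bring the enthalpy barrier beneath that of the parent, and that some relief on opening the ring should help as well. The forecaster judged that bond breaking would be advanced at the transition state while the diene would not yet be planar and conjugated. It concluded that the transition state would sit roughly midway along the path.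

The calculation starts from a C6-S4 distance of 1.84 Å at the reactant end of the path and a C9-S4 distance of 1.88 Å. The saddle point between reactant and products has a single imaginary frequency of 318i cm-1. Of the stretching of the two breaking bonds in the imaginary mode, C6-S4 makes up 64%. At the methylene end the optimised structure has a C6-S4 distance of 2.23 Å at the transition state; the forecast of 2.30 Å for C6-S4 came out 0.07 Å too long, which counts as a hit. At the furan end it has a C9-S4 distance of 2.48 Å; the forecast of 2.50 Å for C9-S4 came out 0.02 Å too long, which counts as a hit. C9-S4 at the transition state, 2.48 Å, is longer than C6-S4, 2.23 Å.

For the energies that come next, barriers are counted from the minimum at the reactant end of the path; unless something else is named they are given in enthalpy, in the gas phase, at ωB97M-V/def2-TZVP//B3LYP-D3(BJ)/def2-SVP. Taking sulfur dioxide out of the ring comes with a reaction energy in enthalpy between the minima at the two ends of the path at ωB97M-V/def2-TZVP//B3LYP-D3(BJ)/def2-SVP in the gas phase that comes to 13.2 kcal/mol. The climb to the saddle point comes out as a 32.3 kcal/mol barrier in enthalpy above the minimum at the reactant end of the path at ωB97M-V/def2-TZVP//B3LYP-D3(BJ)/def2-SVP in the gas phase. The blind forecast of 31.0 kcal/mol for the barrier in enthalpy above the minimum at the reactant end of the path at ωB97M-V/def2-TZVP//B3LYP-D3(BJ)/def2-SVP in the gas phase came out 1.3 kcal/mol too low, which counts as a hit.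

The remaining question is what the electrons have done at the saddle point, and here bond orders are Wiberg bond orders in the IAO basis and charges are IAO charges, at B3LYP-D3(BJ)/def2-SVP. The two bonds to sulfur stand at a bond order of 0.39 for C6-S4 at the transition state and a bond order of 0.25 for C9-S4. The carbon chain shows a bond order of 1.34 for C6-C3, a bond order of 1.35 for C7-C9 and a bond order of 1.52 for C3-C7. Sulfur carries a charge of 1.89 e on S4 at the reactant end of the path and a charge of 1.49 e on S4 at the transition state. At the methylene end the calculation has a charge of -0.44 e on C6 at the reactant end of the path and a charge of -0.34 e on C6 at the transition state. The carbon bearing the furan ring has a charge of -0.29 e on C9 at the reactant end of the path and a charge of -0.15 e on C9 at the transition state. Along the path the bonds change in one stage. C6-S4 has made 47% of its change in bond order at the transition state, and C9-S4 has made 66% of its change in bond order. On average the two breaking bonds stand at 57% of their change in bond order. The computed path has a synchronicity of 0.84 at the transition state. The blind forecast that the transition state would be central holds: this is a central transition state.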